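Let us start with what is drawn. The reactant is `[H]/N=C(\N)N(C)C(=C)C`, or with labels `[H]/N=[C:1](\[NH2:4])[N:3](C)[C:8](=C)C`. C1 is the central carbon, and it carries three nitrogens: an imine nitrogen with its hydrogen, the amino nitrogen N4, and N3. N3 in turn bears a methyl group and C8. C8 is the inner carbon of an isopropenyl group, so it has a methyl group and a terminal methylene on it. The products are `CN=C=N` and `C=C(C)N`.

Now the bookkeeping. C8-N4 forms. N3-C8 breaks, and C1-N4 breaks. The amino group thus moves from C1 to C8, and the molecule comes apart into two fragments. The four reacting atoms C1, N4, C8 and N3 make a ring of four atoms at the transition state.

What would one say from the structures alone? A forecaster reasoned that the lone pair on N3 should push toward C1 as its link to C8 lengthens. It reasoned that the imine nitrogen and N3 would jointly stabilise the growing cumulene. The forecaster judged C1-N4 the hardest bond to give up, since it thought of that bond as part of the conjugated guanidine. It therefore expected N3-C8 to change before C1-N4. The forecaster pictured a single transition state whose descent would have a distinct second phase, so that the path would run in two stages. It expected the transition state to be central, since bond making would be advanced there while the final cleavage would still be outstanding. On the height, the forecaster argued that a four-centre shift would have no orbital advantage and would cost the guanidine its conjugation, and it thought that the enamine and the cumulene would ease this only somewhat.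

Before we walk along the path we fix our conventions: barriers are counted from the minimum at the reactant end of the path; unless something else is named they are given in electronic energy, in the gas phase, at B3LYP-D3(BJ)/def2-SVP. For the bonds, bond orders are Wiberg bond orders in the IAO basis and charges are IAO charges.

We begin at the reactant end and look at where N4 stands relative to C8, and at the two old bonds of the ring. 1% into the stretch of the path in which the bonds change, the electronic energy at B3LYP-D3(BJ)/def2-SVP in the gas phase stands at 18.4 kcal/mol above the minimum at the reactant end of the path; C8-N4 is 2.28 Å long (bond order 0.05), N3-C8 is 1.46 Å long (0.97), C1-N4 is 1.43 Å long (1.01).

Next we ask how high the top is. The calculation gives a 69.4 kcal/mol barrier in electronic energy above the minimum at the reactant end of the path at B3LYP-D3(BJ)/def2-SVP in the gas phase. On the same geometries we also have a 69.8 kcal/mol barrier in electronic energy above the minimum at the reactant end of the path at ωB97M-V/def2-TZVP//B3LYP-D3(BJ)/def2-SVP in the gas phase. As for the height, the blind forecast of 45.0 kcal/mol for the barrier in electronic energy above the minimum at the reactant end of the path at B3LYP-D3(BJ)/def2-SVP in the gas phase lies 24.4 kcal/mol under the calculated value.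

Where on the path does that top sit? The blind forecast that the transition state would be central holds: judged by how far the bond changes have come, the transition state is central.

Now we go over to the product side and look at the same three bonds again, with an eye on what still ties N4 to C1. 76% into the stretch of the path in which the bonds change, the electronic energy at B3LYP-D3(BJ)/def2-SVP in the gas phase stands at 55.8 kcal/mol above the minimum at the reactant end of the path; C8-N4 is 1.46 Å long (bond order 0.98), N3-C8 is 2.23 Å long (0.09), C1-N4 is 1.80 Å long (0.46).

That brings us to the sequence of the two breaking bonds: the blind forecast that N3-C8 would change before C1-N4 along the path holds: along the path C1-N4 lags behind N3-C8.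

One question is left on the board, namely how many phases the bond changes make up. The forecast that the path would run in two stages does not hold: along the path the bonds change in one stage.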